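`CO[C:8]([CH:2]=[CH2:9])=[CH2:6].c1ccc([CH:4]=[S:5])cc1>>CO[C:8]1=[CH:2][CH2:9][S:5][C@@H:4](c2ccccc2)[CH2:6]1`

`O=C[C:8]([CH:2]=[CH2:9])=[CH2:6].c1ccc([CH:4]=[S:5])cc1>>O=C[C:8]1=[CH:2][CH2:9][S:5][C@@H:4](c2ccccc2)[CH2:6]1`

As drawn, from left to right, either reaction is a hetero-Diels-Alder reaction of a diene with a thiocarbonyl compound.

The single change between the two structures is the group on C8: a methoxy group in the methoxy member, a formyl group in the formyl member. In each member C8 belongs to a four-carbon diene, with the chain running C6, C8, C2, C9, double bonds at C6-C8 and C2-C9, and a single bond at C8-C2. The partner in both is thiobenzaldehyde, which has a phenyl group on C4 and a double bond at C4-S5. Two bonds form, C6-C4 and C9-S5, and no bond breaks. C6-C8 drops to a single bond, C2-C9 drops to a single bond, C4-S5 drops to a single bond, and C8-C2 rises to a double bond. The changed group stands on an inner carbon of the diene: C8 forms no new bond to the partner, and it is directly bonded to C6, the diene end that forms C6-C4. Each product is a six-membered ring of five carbons and one sulfur, with the phenyl group on C4 and the methoxy or formyl group on C8, a ring carbon of the double bond.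

Gaps of 1.0 kcal/mol or less are left uncalled; both members' barriers are counted from the separated molecules; the numbers compared are barriers at B3LYP-D3(BJ)/def2-SVP in the gas phase; both kinds of energy are computed on one set of geometries, optimised at B3LYP-D3(BJ)/def2-SVP, with the harmonic frequencies from there; the free energies are for 298.15 K, each molecule taken as an ideal gas at 1 atm; at the saddle point the two molecules move as one: of two molecules' translation and rotation only one molecule's is left, and the free energy counts that loss where the electronic energy does not. The members are compared by their exo transition states, and the endo ones are left out.

In electronic energy the calculation gives 5.3 kcal/mol for the methoxy member and 2.7 kcal/mol for the formyl member; the formyl member's is the lower by 2.6 kcal/mol.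

The methoxy member's barrier stands at 19.4 kcal/mol and the formyl member's at 16.7 kcal/mol in free energy: the two lie 2.7 kcal/mol apart, and the formyl member has the lower barrier.

The methoxy member's barrier moves by +14.1 kcal/mol from electronic energy to free energy, the formyl member's by +14.0 kcal/mol; with its sign, as the formyl member's barrier less the methoxy member's, the gap reads -2.6 kcal/mol and then -2.7 kcal/mol: a move of 0.1 kcal/mol.

Among 80 counted pairs that 107 reactions of the class form, by size, the median move is 14.8 kcal/mol for a barrier and 0.2 kcal/mol for a gap, and eight gaps of ten move by 0.6 kcal/mol or less; 57 of the pairs have a gap that is called in electronic energy: in free energy the order is kept in 54 of these, turned round in none and too close to call in 3; this pair is one of those counted.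

Where a further pair of the class comes in, the gap in free energy is usually found within 0.6 kcal/mol of the gap in electronic energy; a single barrier is another matter: its median move, 14.8 kcal/mol, is at least twice the gap's, 0.2 kcal/mol; these numbers are on the change of the kind of energy alone, not on how true the harmonic treatment is.

This pair's own move of the gap, 0.1 kcal/mol, lies within the 0.6 kcal/mol that covers eight cases of ten; and the order stands: the lower barrier is the formyl member's in electronic energy and in free energy.

How often such an estimate holds was counted on some computed cases of the class; for further cases it may hold less often.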